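`O=C1O[CH2:1][C@@H:3]1[NH2:6]`

Three atoms make up the ring in which the bonds change at the saddle point: C1, C3 and H3. What has to be known about them? Start from the reactant, `O=C1O[CH2:1][C@@H:3]1[NH2:6]`. There C3 carries H3 and the amino nitrogen N6, and it is joined to the methylene carbon C1, which in turn hangs on the ring oxygen. In the product, `[O-]C(O[CH3:1])=[C+:3][NH2:6]`, the former H3 sits on C1, which has become a methyl group on that oxygen. So C1-H3 forms, C3-H3 breaks and C3-C1 breaks, and the four-membered lactone ring of the reactant is opened. As drawn, C3 is left with a positive formal charge beside N6, and the former carbonyl oxygen with a negative one.

The geometries were found at B3LYP-D3(BJ)/def2-SVP, for the saddle point and for the minima on both sides of it; the other levels are single points on those geometries. A sceptic then has questions. How high is the climb? How much does the number move when the level is changed? Before any energy, the convention: what follows is electronic energy at B3LYP-D3(BJ)/def2-SVP in the gas phase wherever nothing else is named, with each barrier counted from the minimum at the reactant end of the path.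

The shifts come before the heights. What does leaving out the dispersion term do? By the calculation, in electronic energy in the gas phase, the change from B3LYP-D3(BJ)/def2-SVP to B3LYP/def2-SVP//B3LYP-D3(BJ)/def2-SVP moves the barrier, counted from the minimum at the reactant end of the path, by 0.1 kcal/mol, which counts as about the same. And what of the third level? By the calculation, in electronic energy in the gas phase, the change from B3LYP-D3(BJ)/def2-SVP to ωB97M-V/def2-TZVP//B3LYP-D3(BJ)/def2-SVP raises the barrier, counted from the minimum at the reactant end of the path, by 7.8 kcal/mol.

Now the heights themselves, in the same order of levels. The calculation gives that on the geometries optimised at B3LYP-D3(BJ)/def2-SVP, the saddle point's and those of the minima on both sides, the barrier in electronic energy above the minimum at the reactant end of the path in the gas phase comes to 51.4 kcal/mol at B3LYP-D3(BJ)/def2-SVP, 51.5 kcal/mol at B3LYP/def2-SVP and 59.2 kcal/mol at ωB97M-V/def2-TZVP.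

What does the step cost between its two ends? The geometry's own level gives a reaction energy of 31.0 kcal/mol in electronic energy between the minima at the two ends of the path at B3LYP-D3(BJ)/def2-SVP in the gas phase. Next comes a reaction energy of 30.8 kcal/mol in electronic energy between the minima at the two ends of the path at B3LYP/def2-SVP//B3LYP-D3(BJ)/def2-SVP in the gas phase. The third calculation gives a reaction energy of 33.1 kcal/mol in electronic energy between the minima at the two ends of the path at ωB97M-V/def2-TZVP//B3LYP-D3(BJ)/def2-SVP in the gas phase.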